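`COc1cc2cc(-c3cc[c:4]([Br:1])s3)cnc2cc1OC.[Cu:2]<-1(<-[n]2c(cccc2)-c2[n]1cccc2)[N:3]1C(CCC1)=O`

My organic partner is a thiophene, with Br1 bound at C4, the ring carbon beside sulfur. The other carbon beside sulfur carries a quinoline with methoxy groups on its benzene ring. Here is the step: `COc1cc2cc(-c3cc[c:4]([Br:1])s3)cnc2cc1OC.[Cu:2]<-1(<-[n]2c(cccc2)-c2[n]1cccc2)[N:3]1C(CCC1)=O>>[Cu:2]<-1([Br:1])(<-[n]2c(cccc2)-c2[n]1cccc2)([N:3]1CCCC1=O)[c:4]1ccc(-c2cc3c(nc2)cc(OC)c(OC)c3)s1`. What happens here is the cleavage of an aryl-halogen bond at a neutral copper complex, an oxidative addition. By the drawing, Cu2-C4 and Cu2-Br1 form, and C4-Br1 breaks. The source of the energies and coordinates is a neural network potential, OrbMol v2. In the starting complex Cu2 carries bipyridine and a deprotonated pyrrolidinone. I read N3 as the ring nitrogen of that pyrrolidinone, and I see Cu2-N3 as the bond to the anionic donor. At the start the two molecules form a single complex, and at the start the aryl halide lies beside the complex and is not bound to Cu2, so the barrier holds its whole approach.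

The forecaster saw the structures, the type of step, the method and a remark on the start, and no number. The forecaster read Cu2 as a fairly electron-rich centre, yet judged that giving up its filled d shell would be costly. It took the thienyl C4-Br1 bond as somewhat weaker and more electrophilic than a phenyl one, with the sulfur beside C4 helping the new carbon-metal bond, and this pulled its barrier a little below that of an ordinary aryl bromide. It pictured the large flat aryl group resting against the complex at the start, and it counted the partial loss of those contacts as added cost. With nothing around the complex to carry charge apart, it kept the barrier substantial. It saw a crowded product whose strong new bonds would almost, but not fully, repay the broken bond and the oxidation, leaving the step somewhat uphill. The forecaster reasoned that an uphill step called for a fairly late saddle point, with C4 shared between Cu2 and Br1.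

Now the calculation. I follow the breaking bond first. C4-Br1 passes from 1.88 Å through 2.22 Å in the transition state to 2.97 Å. For C4-Br1 at the saddle the forecast stood at 2.20 Å, 0.02 Å too short. Then I turn to the new carbon-metal bond. At the saddle point Cu2-C4 is 2.03 Å, in the product form 1.88 Å. On Cu2-C4 in the transition state the forecaster gave 1.98 Å, which is 0.05 Å too short. Then I check Br1 on the metal. Cu2-Br1 passes from 2.38 Å at the saddle to 2.31 Å in the product form. Next I look at the angles around Cu2. The angle C4-Cu2-Br1 goes from 60° at the saddle point to 90° in the product form. The angle N3-Cu2-C4 moves from 93° in the transition state to 84° in the product form. I stay with the amide nitrogen a moment. Cu2-N3 runs from 1.96 Å at the transition state to 1.88 Å in the product form. The thiophene ring and the quinoline stay intact through the step. Now the energies. OrbMol v2 aims to copy ωB97M-V/def2-TZVPD, and a small network trained at that level on similar steps corrected its electronic energies. The complex was taken as a singlet throughout. The measure is gas-phase electronic energy, from the first minimum. I find a climb of 32.7 kcal/mol to the saddle point. The barrier is counted from one conformer and arrangement of the partners, and a lower one is not ruled out. The guess for the barrier, 26.0 kcal/mol, came out 6.7 kcal/mol too low. I move on to the end of the step. The end lies 23.3 kcal/mol above the start. On the end minus the start the forecaster gave 8.0 kcal/mol, which is 15.3 kcal/mol too low. I finish with 9.4 kcal/mol for the reverse step. One nitrogen of the chelating ligand is held only loosely by copper once this step has ended.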